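Student: In `[H]/N=[C:6](/[CH:9]=[CH2:4])[CH2:1][CH2:8][NH2:5]>>[CH2:1]=[CH2:8].N=[C:6]=[CH:9][CH2:4][NH2:5]`, which bonds change, how high is the barrier, and how far along is the transition state?

Tutor: The forecaster thought of a concerted cyclic group transfer on seeing these structures, with a nitrogen atom as the migrating group. The forecaster reasoned that six electrons should move in a cycle.

Let us follow the drawing for a moment. The amino nitrogen N5 is bonded to C8, C8 is joined to C1, and C1 is joined to the imine carbon C6. C6 carries the vinyl group, made of C9 and the terminal C4. N5-C4 forms, while C1-C6 and C8-N5 break. C1-C8 rises to a double bond and leaves as ethylene. C6-C9 rises to a double bond and C9-C4 drops to a single bond. C6 then stands in a cumulated chain with its nitrogen and C9. The reacting atoms N5, C8, C1, C6, C9 and C4 make a ring of six at the transition state.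

A heavy atom moving through such a ring would be far more demanding than a hydrogen. The forecaster reasoned that N5-C4 would have to form at a long distance while two strong single bonds would stretch at once. The forecaster judged the energy balance unfavourable, expecting a conjugated imine and vinyl pair to give way to ethylene and a cumulene. The amino group was thought to be a modest nucleophile toward a vinyl end that the forecaster mistook for unactivated, though conjugation with the imine in fact activates it. C6 should give weak help to the cleavage of C1-C6. The forecaster concluded that the barrier should fall in the range of thermal fragmentations that move a heavy atom. It reasoned that a step uphill in energy should have its transition state past the midpoint, and that this one should count as late. N5-C4 should already be fairly short there, and C8-N5 should be well extended. The forecaster expected comparable partial bond orders in these two bonds, and it guessed C8-N5 to be slightly the shorter.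

Now to the calculation, beginning with the energies. Unless something else is named, an energy here is an electronic energy at ωB97M-V/def2-TZVP on geometries from B3LYP-D3(BJ)/def2-SVP in the gas phase, and a barrier is counted from the minimum at the reactant end of the path. The overall balance comes out as a reaction energy in electronic energy between the minima at the two ends of the path at ωB97M-V/def2-TZVP//B3LYP-D3(BJ)/def2-SVP in the gas phase that comes to 31.9 kcal/mol. For the step itself the calculation gives a barrier in electronic energy above the minimum at the reactant end of the path at ωB97M-V/def2-TZVP//B3LYP-D3(BJ)/def2-SVP in the gas phase that comes to 79.8 kcal/mol. The blind forecast of 58.0 kcal/mol for the barrier in electronic energy above the minimum at the reactant end of the path at ωB97M-V/def2-TZVP//B3LYP-D3(BJ)/def2-SVP in the gas phase lies 21.8 kcal/mol under the calculated value.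

Next comes the geometry, beginning with the bond that breaks away from nitrogen. The optimised structures have C8-N5 measuring 1.46 Å at the reactant end of the path and C8-N5 measuring 1.93 Å at the transition state. The forecast of 2.05 Å for C8-N5 is 0.12 Å longer than the calculated value and counts as a hit. On the forming side, the path shows N5-C4 measuring 1.46 Å at the product end of the path, beside N5-C4 measuring 1.49 Å at the transition state. The forecast of 2.10 Å for N5-C4 is 0.61 Å longer than the calculated value. The carbon-carbon bond that opens toward ethylene shows C1-C6 measuring 1.52 Å at the reactant end of the path and C1-C6 measuring 2.07 Å at the transition state.

How far has each bond come by then? By bond order is meant the Wiberg bond order in the IAO basis, by charge the IAO charge, at B3LYP-D3(BJ)/def2-SVP. The saddle point carries an N5-C4 bond order of 0.96 at the transition state, a C8-N5 bond order of 0.48 and a C1-C6 bond order of 0.43. N5-C4 and C8-N5 lie further apart in bond order than forecast, and the guess that C8-N5 would be the shorter does not hold. The remaining three bonds show a C6-C9 bond order of 1.59, a C1-C8 bond order of 1.38 and a C9-C4 bond order of 1.05. Charges move as well, with -0.55 e on N5 at the reactant end of the path against -0.35 e on N5 at the transition state. The ring also holds -0.27 e on C1 at the reactant end of the path against -0.41 e on C1 at the transition state.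

In terms of progress, N5-C4 has made 93% of its change in bond order. C8-N5 has made 54% of its change in bond order, and C1-C6 has made 57% of its change in bond order. At the transition state, C1-C6 and C8-N5 are about equally far along. The three forming and breaking bonds have made 68% of their change in bond order on average at the transition state, with a synchronicity of 0.82 at the transition state. The motion across the saddle point has a single imaginary frequency of 588i cm-1. C8-N5 makes up 50% of the stretching of the three forming and breaking bonds in the imaginary mode, and C1-C6 makes up 49% of the stretching of the three forming and breaking bonds in the imaginary mode. N5-C4 makes up 1% of the stretching of the three forming and breaking bonds in the imaginary mode. As for the sequence, along the path N5-C4 changes before C8-N5, and along the path C1-C6 lags behind N5-C4. The path runs in two stages through a single transition state, with no minimum between them. On the position of the saddle point: the blind forecast that the transition state would be late holds: this is a late transition state.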